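`Fc1cc(F)cc([C@@H:9]([CH2:4][CH:1]=[CH2:6])[CH:7]=[CH2:2])c1>>Fc1cc(F)cc(/[CH:9]=[CH:7]\[CH2:2][CH2:6][CH:1]=[CH2:4])c1`

`c1ccc(O[C@@H:9]([CH2:4][CH:1]=[CH2:6])[CH:7]=[CH2:2])cc1>>c1ccc(O/[CH:9]=[CH:7]\[CH2:2][CH2:6][CH:1]=[CH2:4])cc1`

The pair shown is made of two reactions of a single class: from left to right as drawn, a Cope rearrangement each time.

One thing separates the two structures: the group on C9, a 3,5-difluorophenyl group in the 3,5-difluorophenyl member and a phenoxy group in the phenoxy member. Left-hand side of each reaction: a six-carbon chain running C6, C1, C4, C9, C7, C2, with double bonds C6-C1 and C7-C2 at its ends, and the group on C9. Right-hand side: a six-carbon chain running C4, C1, C6, C2, C7, C9, with the group now on the terminal atom, C9. Bond changes, the same for both members: C6-C2 is a new bond and C4-C9 is lost. C1-C4 rises to a double bond, and so does C9-C7. C6-C1 drops to a single bond, and so does C7-C2. Note for later: C9 is itself an atom whose bonds change, and the group stands directly on it on both sides. In the 3,5-difluorophenyl member C9 is bonded to a ring carbon, and the two fluorines are further off, at the third and fifth ring positions counted from that carbon. In the phenoxy member C9 is bonded to the oxygen, and the phenyl ring is further off, on that oxygen.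

The four reaction energies are electronic energies, computed for the gas phase; which member has the lower, that is the more negative, reaction energy is said only for differences above 1.0 kcal/mol; either member's reaction energy is a difference between the reactant and the product, each at its lowest located minimum: right-hand side less left-hand side; structures are not part of the comparison: reactants and products are those optimised at B3LYP-D3(BJ)/def2-SVP for both levels.

At B3LYP/def2-SVP, -4.5 kcal/mol is computed as the reaction energy of the 3,5-difluorophenyl member, -3.1 kcal/mol as that of the phenoxy member; the two differ by 1.4 kcal/mol, with the 3,5-difluorophenyl member the lower.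

At B3LYP-D3(BJ)/def2-SVP the reaction energy of the 3,5-difluorophenyl member is -4.2 kcal/mol and that of the phenoxy member -3.9 kcal/mol; with a difference of 0.3 kcal/mol no lower member is named.

Run the phenoxy member's reaction forwards and the 3,5-difluorophenyl member's backwards, on paper: the energy of that exchange is the phenoxy member's reaction energy less the 3,5-difluorophenyl member's.

The shifts from B3LYP/def2-SVP to B3LYP-D3(BJ)/def2-SVP are +0.3 kcal/mol (the 3,5-difluorophenyl member) and -0.8 kcal/mol (the phenoxy member); the difference between the two changes by 1.1 kcal/mol, from +1.4 kcal/mol to +0.3 kcal/mol.

Within the class (249 counted pairs from 192 reactions), this change of level shifts a reaction energy by 1.2 kcal/mol and the difference within a pair by 0.9 kcal/mol, median sizes; in eight pairs out of ten the difference changes by at most 1.7 kcal/mol; for the 201 pairs that can be ranked at B3LYP/def2-SVP, the ranking at B3LYP-D3(BJ)/def2-SVP is the same in 160, reversed in 2 and too close to call in 39; this pair was itself counted.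

On a further pair from this class, take the difference as it stands at B3LYP/def2-SVP and use that value at B3LYP-D3(BJ)/def2-SVP: eight pairs out of ten stay within 1.7 kcal/mol; in 160 of the 201 ranked pairs the lower member stays the same; single reaction energies are shifted more, but less than twice as much: 1.2 kcal/mol against 0.9 kcal/mol in the median; the 1.7 kcal/mol reflects how the differences scatter, not how accurate either level is.

Carried over unchanged, this pair's difference would be off by 1.1 kcal/mol, within the 1.7 kcal/mol allowed; and a ranking is possible at B3LYP/def2-SVP (the 3,5-difluorophenyl member lower) but not at B3LYP-D3(BJ)/def2-SVP.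

How often such an estimate holds was counted on some computed cases of the class; for further cases it may hold less often.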